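Take only what the drawing fixes: `Clc1ccc(CCOc2cccc3c2CC[C@H]3NC[C:7]#[CH:6])cc1.COc1ccc([N:2]=[N+:5]=[N-:3])cc1>>COc1ccc(-[n:2]2[cH:6][c:7](CN[C@@H]3CCc4c(OCCc5ccc(Cl)cc5)cccc43)[n:3][n:5]2)cc1`. In the substrate, C6 is the terminal alkyne carbon and bears a single hydrogen. C7 bears a methylene group, and that methylene carries the amine nitrogen. In the anisyl azide, N2 bears the ring with the methoxy group para to it, N5 is the central nitrogen and N3 is the terminal one.

As drawn, the step is a cycloaddition of an azide to a terminal alkyne that gives the 1,4-triazole.

The bonds that must form are C6-N2 and C7-N3, and the drawing shows no bond breaking. What can be inferred before any calculation? The forecaster was shown the structures, the changing bonds, the method and what was asked, but no number. The forecaster reasoned that the alkyne was unactivated and carried only an aminomethyl group with a mild inductive effect. The para-methoxy group should give little polar assistance with no strongly electron-poor partner. The barrier should largely reflect the cost of distorting both partners. The forecaster expected a small added penalty, since the flexible substrate could hold the azide through weak contacts. Some of that attraction should be lost at the tightly organised transition state.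

And the geometry? The forecaster reasoned that N3 was unencumbered and, mistakenly, that it carried much of the nucleophilic character of the azide (whose nucleophilic end is in fact the substituted N2), so it expected C7-N3 to be the shorter forming bond. The forecaster judged that C6-N2 would be the longer one, because N2 was encumbered by the aryl group and less ready to rehybridise. The neural network potential OrbMol v2 produced coordinates and energies. The potential stands in for ωB97M-V with def2-TZVPD. A small network taught on related steps at the potential's target DFT level corrected geometries and energies alike.

What has to be known first is the distance across each forming bond. The calculation places C6-N2 at 2.12 Å and C7-N3 at 2.15 Å in the transition state. The guess of 2.23 Å for C6-N2 came out 0.11 Å too long. For the other new bond, the forecast of 2.10 Å for C7-N3 ended up 0.05 Å too short.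

Distances alone leave open how much bonding exists there. Bond orders (Wiberg) and charges are from GFN2-xTB. The forming bonds show a C6-N2 bond order of 0.26 at the saddle point and a C7-N3 bond order of 0.28. What of the bonds inside each partner? Here one finds a C6-C7 bond order of 2.57, an N2-N5 bond order of 1.42 and an N5-N3 bond order of 2.09.

Now the energy, and what stands behind it. The zero is the two partners' complex, with gas-phase electronic energy. How high is the climb? The answer is a barrier of 24.3 kcal/mol. The blind forecast of 24.0 kcal/mol for the barrier proved 0.3 kcal/mol too low. The start is one located arrangement of the partners, in one conformer, which need not be the lowest.

One question remains: what of the product side? The step closes with a reaction energy that comes to -65.8 kcal/mol from one end of the path to the other.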